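What, before any calculation, can be read off the two molecules? The drawing gives `C/[CH:6]=[N+:3](/C)[O-:7]` and `COC(=O)CC[C:1]#[CH:8]`. In the first, C6 carries a methyl group and one hydrogen. N3 carries the second methyl group and a formal positive charge, and O7 carries a formal negative charge and no further group. In the second, C8 is a terminal carbon with one hydrogen, and C1 carries a chain of two methylene groups that ends in the methyl ester. The ester group stands two saturated carbons away from the triple bond.

What has to be settled, then? The two ends of the first molecule must attach to the two ends of the second, and there are two ways to pair them. One pairing is `C/[CH:6]=[N+:3](/C)[O-:7].COC(=O)CC[C:1]#[CH:8]>>COC(=O)CC[C:1]1=[CH:8][O:7][N:3](C)[C@@H:6]1C`. Here C6-C1 forms and O7-C8 forms, and the path goes by the name substituted carbon at carbon: C1 is the substituted alkyne carbon, and its new partner is the carbon C6. The other pairing is `C/[CH:6]=[N+:3](/C)[O-:7].COC(=O)CC[C:1]#[CH:8]>>COC(=O)CC[C:1]1=[CH:8][C@H:6](C)[N:3](C)[O:7]1`. Here C6-C8 forms and O7-C1 forms, and the path goes by the name substituted carbon at oxygen. Each product as drawn holds a ring of five atoms in which N3 and O7 stay bonded to each other. In each, C6-N3 drops to a single bond, and a double bond joins C1 and C8.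

Can the structures alone choose between the pairings? The forecaster reasoned that the small oxygen would suit the substituted C1. The forecaster reasoned that C6 with its methyl group should pair badly with C1 and its chain. It reasoned that the bare C8 would relieve that contact. The forecaster argued that orbital coefficients would point the same way. The forecaster expected that the path joining O7 to C1 and C6 to C8 would have the lower barrier. The forecaster reasoned that the chain would be only a weak donor and that the difference should stay restrained. It guessed one figure for that difference.

The level is ωB97M-V/def2-TZVP//B3LYP-D3(BJ)/def2-SVP in the gas phase, the energies are given in electronic energy and a barrier is counted from the separated molecules, unless something else is named. The blind forecast that the substituted carbon at oxygen path would have the lower barrier holds: the barrier in electronic energy above the separated molecules at ωB97M-V/def2-TZVP//B3LYP-D3(BJ)/def2-SVP in the gas phase on the substituted carbon at carbon path, 15.8 kcal/mol, is higher than that on the substituted carbon at oxygen path, 12.5 kcal/mol. As to the size of the gap, the blind forecast of 2.5 kcal/mol for the gap by which the substituted carbon at oxygen path would lie below the other, both barriers taken in electronic energy above the separated molecules at ωB97M-V/def2-TZVP//B3LYP-D3(BJ)/def2-SVP in the gas phase, came out 0.8 kcal/mol too small, which counts as a hit.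

Two barrier heights do not yet describe the saddle points themselves, so what do these look like? At either transition state the reacting atoms form a ring of five atoms. How far apart do those atoms still stand, and how much bond has been made? The bond orders are of Wiberg's kind, in the IAO basis, at B3LYP-D3(BJ)/def2-SVP.

Take the pairing of C6 with C1. The calculation finds lengths of 2.23 Å for C6-C1 and 2.07 Å for O7-C8 at the transition state of the substituted carbon at carbon path. In terms of bond order, C6-C1 has covered 33% of the way to its product bond order, and O7-C8 has covered 31% of the way to its product bond order. Does one of these two bonds run ahead of the other? C6-C1 and O7-C8 are about equally far along at the transition state of the substituted carbon at carbon path.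

Now the pairing of C6 with C8. The optimised structure has lengths of 2.15 Å for C6-C8 and 2.18 Å for O7-C1 at the transition state of the substituted carbon at oxygen path. Its bond orders give the second measure: C6-C8 has covered 36% of the way to its product bond order, and O7-C1 has covered 27% of the way to its product bond order.

Do these saddle points stand nearer the starting molecules or the products? The transition state is early in both paths.

What remains is the comparison stated as one difference. Between the two saddle points, the barrier in electronic energy above the separated molecules at ωB97M-V/def2-TZVP//B3LYP-D3(BJ)/def2-SVP in the gas phase of the substituted carbon at oxygen path lies 3.3 kcal/mol below that of the substituted carbon at carbon path. The substituted carbon at oxygen path is favoured over the substituted carbon at carbon path, of the paths computed.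

Do the two products differ as well? The reaction energy in electronic energy between the separate, relaxed molecules of the two sides at ωB97M-V/def2-TZVP//B3LYP-D3(BJ)/def2-SVP in the gas phase on the substituted carbon at oxygen path, -50.7 kcal/mol, is lower than that on the substituted carbon at carbon path, -48.1 kcal/mol.

One more question remains: what do the same two saddle points give by the method that produced the geometries? The barrier in electronic energy above the separated molecules at B3LYP-D3(BJ)/def2-SVP in the gas phase on the substituted carbon at carbon path, 9.5 kcal/mol, is higher than that on the substituted carbon at oxygen path, 5.7 kcal/mol.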